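Which bonds have to be made and which broken in `FC(F)(F)c1cc[nH:2]c(=[S:3])c1.[OH2:4]>>FC(F)(F)c1cc[n:2]c([SH:3])c1.[OH2:4]`? Reading the labels across the arrow, H2-O4 forms and S3-H4 forms, and H2-N2 breaks and O4-H4 breaks. That is four bonds, and it helps to follow each hydrogen on its own: H2 passes from N2 to O4, and H4 passes from O4 to S3. The oxygen O4 belongs to the water molecule `[OH2:4]`, and it ends as the oxygen of the water molecule `[OH2:4]`, with one hydrogen exchanged for the other. The ring compound `FC(F)(F)c1cc[nH:2]c(=[S:3])c1` turns into `FC(F)(F)c1cc[n:2]c([SH:3])c1`, in which N2 bears no hydrogen and S3 bears the former H4.

All seven members make these four changes, and the labels N2, S3, O4, H2 and H4 mean the same atoms in each of them. What, then, is varied? One group on the ring and nothing else. The ring of `CC(C)(C)c1cc[nH:2]c(=[S:3])c1` has six atoms. The varied group stands on the ring carbon opposite N2, and one further ring carbon lies between that carbon and the carbon that bears S3. The group is bonded to none of the reacting atoms. Which atom ties it to the ring? Carbon does in five members: the trifluoromethyl group, the tert-butyl group, the methyl group of `Cc1cc[nH]c(=S)c1`, the acetyl group of `CC(=O)c1cc[nH]c(=S)c1` and the cyano group of `N#Cc1cc[nH]c(=S)c1`. Nitrogen ties the nitro group of `O=[N+]([O-])c1cc[nH]c(=S)c1` to the ring, and oxygen ties the methoxy group of `COc1cc[nH]c(=S)c1`. A second way of sorting looks at the bonds of that attached atom: in the acetyl, cyano and nitro groups it carries a multiple bond, and in the trifluoromethyl, tert-butyl, methyl and methoxy groups it carries single bonds alone.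

What has to be known now? Two numbers are wanted for each member: how far apart the two sides of the reaction lie, and how high the barrier between them stands. The distance between the two sides comes here ahead of the barrier. An energy needs a stated footing: unless something else is named, an energy here is an electronic energy at ωB97M-V/def2-TZVP on geometries from B3LYP-D3(BJ)/ma-def2-SVP (with p functions on hydrogen) in a conductor-like polarizable continuum model of water and a barrier is counted from the separated molecules; the geometries were optimised in that medium too.

With the trifluoromethyl group on the ring the calculation gives a reaction energy for the trifluoromethyl member of 6.2 kcal/mol in electronic energy between the separate, relaxed molecules of the two sides at ωB97M-V/def2-TZVP//B3LYP-D3(BJ)/ma-def2-SVP (with p functions on hydrogen) in a conductor-like polarizable continuum model of water. The tert-butyl group in that place brings a reaction energy for the tert-butyl member of 8.0 kcal/mol in electronic energy between the separate, relaxed molecules of the two sides at ωB97M-V/def2-TZVP//B3LYP-D3(BJ)/ma-def2-SVP (with p functions on hydrogen) in a conductor-like polarizable continuum model of water. Next stands a reaction energy for the nitro member of 5.2 kcal/mol in electronic energy between the separate, relaxed molecules of the two sides at ωB97M-V/def2-TZVP//B3LYP-D3(BJ)/ma-def2-SVP (with p functions on hydrogen) in a conductor-like polarizable continuum model of water. Then comes a reaction energy for the acetyl member of 6.4 kcal/mol in electronic energy between the separate, relaxed molecules of the two sides at ωB97M-V/def2-TZVP//B3LYP-D3(BJ)/ma-def2-SVP (with p functions on hydrogen) in a conductor-like polarizable continuum model of water. The methyl group, bonded through carbon again, stands with a reaction energy for the methyl member of 8.0 kcal/mol in electronic energy between the separate, relaxed molecules of the two sides at ωB97M-V/def2-TZVP//B3LYP-D3(BJ)/ma-def2-SVP (with p functions on hydrogen) in a conductor-like polarizable continuum model of water. The cyano ring has a reaction energy for the cyano member of 5.6 kcal/mol in electronic energy between the separate, relaxed molecules of the two sides at ωB97M-V/def2-TZVP//B3LYP-D3(BJ)/ma-def2-SVP (with p functions on hydrogen) in a conductor-like polarizable continuum model of water. The methoxy group, bonded through oxygen, gives a reaction energy for the methoxy member of 9.1 kcal/mol in electronic energy between the separate, relaxed molecules of the two sides at ωB97M-V/def2-TZVP//B3LYP-D3(BJ)/ma-def2-SVP (with p functions on hydrogen) in a conductor-like polarizable continuum model of water.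

With seven values in hand, what do the barriers do against them? Across the series the barrier in electronic energy above the separated molecules at ωB97M-V/def2-TZVP//B3LYP-D3(BJ)/ma-def2-SVP (with p functions on hydrogen) in a conductor-like polarizable continuum model of water goes up as the reaction energy in electronic energy between the separate, relaxed molecules of the two sides at ωB97M-V/def2-TZVP//B3LYP-D3(BJ)/ma-def2-SVP (with p functions on hydrogen) in a conductor-like polarizable continuum model of water goes up. How tight is that relation, in numbers? A line through the 7 members gives the barrier in electronic energy above the separated molecules at ωB97M-V/def2-TZVP//B3LYP-D3(BJ)/ma-def2-SVP (with p functions on hydrogen) in a conductor-like polarizable continuum model of water a slope of 0.9 kcal/mol per kcal/mol against the reaction energy in electronic energy between the separate, relaxed molecules of the two sides at ωB97M-V/def2-TZVP//B3LYP-D3(BJ)/ma-def2-SVP (with p functions on hydrogen) in a conductor-like polarizable continuum model of water, with r squared 0.98 and a scatter of 0.2 kcal/mol. A sceptic wants a test on a member left out of the line. What does a line through the other six members say of the methoxy member? A line against the reaction energy in electronic energy between the separate, relaxed molecules of the two sides at ωB97M-V/def2-TZVP//B3LYP-D3(BJ)/ma-def2-SVP (with p functions on hydrogen) in a conductor-like polarizable continuum model of water that was fitted without the methoxy member puts the barrier in electronic energy above the separated molecules at ωB97M-V/def2-TZVP//B3LYP-D3(BJ)/ma-def2-SVP (with p functions on hydrogen) in a conductor-like polarizable continuum model of water of that member at 15.2 kcal/mol, which came out 0.5 kcal/mol too high.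

Now the barriers themselves. Set two groups with a multiple bond at the attached atom side by side: the barrier in electronic energy above the separated molecules at ωB97M-V/def2-TZVP//B3LYP-D3(BJ)/ma-def2-SVP (with p functions on hydrogen) in a conductor-like polarizable continuum model of water for the acetyl member, 12.7 kcal/mol, is higher than that for the nitro member, 11.2 kcal/mol. The third group of that kind, the cyano group, stands at a barrier of 11.5 kcal/mol in electronic energy above the separated molecules at ωB97M-V/def2-TZVP//B3LYP-D3(BJ)/ma-def2-SVP (with p functions on hydrogen) in a conductor-like polarizable continuum model of water for the cyano member. Among the groups with single bonds alone, the trifluoromethyl group has a barrier of 12.1 kcal/mol in electronic energy above the separated molecules at ωB97M-V/def2-TZVP//B3LYP-D3(BJ)/ma-def2-SVP (with p functions on hydrogen) in a conductor-like polarizable continuum model of water for the trifluoromethyl member. What of the remaining three? The highest barriers in electronic energy above the separated molecules at ωB97M-V/def2-TZVP//B3LYP-D3(BJ)/ma-def2-SVP (with p functions on hydrogen) in a conductor-like polarizable continuum model of water in the series are about the same: 14.6 kcal/mol for the methoxy member, 14.1 kcal/mol for the tert-butyl member and 14.1 kcal/mol for the methyl member. Seven members, then, cover a range of 3.4 kcal/mol between the lowest and the highest value of the barrier in electronic energy above the separated molecules at ωB97M-V/def2-TZVP//B3LYP-D3(BJ)/ma-def2-SVP (with p functions on hydrogen) in a conductor-like polarizable continuum model of water in the series.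

Does the reaction energy go along with the barrier here?

Among the seven members, in every pair that differs in both, the lower barrier in electronic energy above the separated molecules at ωB97M-V/def2-TZVP//B3LYP-D3(BJ)/ma-def2-SVP (with p functions on hydrogen) in a conductor-like polarizable continuum model of water goes with the lower reaction energy between the separate, relaxed molecules of the two sides; in one further pair the barrier differs though the reaction energy does not.

The next thing to ask about is the transition state itself. Any talk of how far a bond has come needs a definition: by bond order is meant the Wiberg bond order in the IAO basis, at B3LYP-D3(BJ)/ma-def2-SVP (with p functions on hydrogen). Where on the path does that saddle point stand? The transition state is late in all seven members. What does that look like bond by bond? Take the nitro member and begin with H2, the hydrogen that passes from N2 to O4. H2-N2 has made 81% of its change in bond order at the transition state of the nitro member, and H2-O4 has made 79% of its change in bond order. How do those two bonds stand against each other? H2-N2 and H2-O4 are about equally far along at the transition state of the nitro member. And the bonds of H4? S3-H4 has made 47% of its change in bond order at the transition state of the nitro member, and O4-H4 has made 46% of its change in bond order. The same four questions go to the methoxy member, the member held out of the line. H2-N2 has made 75% of its change in bond order at the transition state of the methoxy member, and H2-O4 has made 74% of its change in bond order. For H4 the calculation has this: S3-H4 has made 49% of its change in bond order, and O4-H4 has made 48% of its change in bond order. One question remains, how evenly the four bonds change in these two members. The optimised structures carry a synchronicity of 0.83 at the transition state of the nitro member and a synchronicity of 0.86 at the transition state of the methoxy member.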